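`CC(=O)Oc1ccc([C:4]#[N+:1][S-:3])cc1.C[CH:5]=[CH2:7]`

As someone who makes molecules, I start with the drawing. C4 carries a benzene ring, and that ring has an acetate ester at the para position. C4 is triple-bonded to N1, which carries a positive charge, and N1 is bonded to S3, which carries a negative charge. In the other molecule, C5 carries a methyl group and one hydrogen, while C7 is a bare methylene end. The reaction as drawn is `CC(=O)Oc1ccc([C:4]#[N+:1][S-:3])cc1.C[CH:5]=[CH2:7]>>CC(=O)Oc1ccc([C:4]2=[N:1][S:3][C@@H:5](C)[CH2:7]2)cc1`.

The step drawn here, read from left to right, is a 1,3-dipolar cycloaddition of a nitrile sulfide to an alkene.

Two bonds form, C4-C7 and S3-C5. C7-C5 drops to a single bond, and C4-N1 goes from triple to double as drawn. The product holds a five-membered ring. S3 ends up on the carbon with the methyl group, and C4 ends up on the methylene end.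

The blind forecaster reasoned that the dipole would be high in energy because its nitrogen-sulfur bond would be weak. It reasoned that the main cost would be bending the linear dipole and losing part of the alkene pi bond. The methyl group on C5 should help the reaction along, and the ring on C4 should hold it back. The acetate should have almost no effect. The forecaster concluded that the barrier should be low. The forecaster expected a strongly downhill reaction because two pi bonds would become two sigma bonds. It judged that the new carbon-sulfur bond would temper that gain.

Now for the climb. For the numbers that follow, the level is ωB97M-V/def2-TZVP//B3LYP-D3(BJ)/def2-SVP in the gas phase and the energies are given in electronic energy, unless something else is named; a barrier is counted from the separated molecules. The calculation gives a barrier in electronic energy above the separated molecules at ωB97M-V/def2-TZVP//B3LYP-D3(BJ)/def2-SVP in the gas phase that comes to 9.6 kcal/mol. On the height of this climb, the blind forecast of 13.0 kcal/mol for the barrier in electronic energy above the separated molecules at ωB97M-V/def2-TZVP//B3LYP-D3(BJ)/def2-SVP in the gas phase was 3.4 kcal/mol too high.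

The saddle point stays the same from here on, and only the kind of energy changes. Next comes a barrier in electronic energy with zero-point energy above the separated molecules at ωB97M-V/def2-TZVP//B3LYP-D3(BJ)/def2-SVP in the gas phase that comes to 10.6 kcal/mol. The thermal correction brings a barrier in enthalpy above the separated molecules at ωB97M-V/def2-TZVP//B3LYP-D3(BJ)/def2-SVP in the gas phase that comes to 10.1 kcal/mol. Going from electronic energy to enthalpy at B3LYP-D3(BJ)/def2-SVP in the gas phase moves the barrier, counted from the separated molecules, by 0.6 kcal/mol, which counts as about the same.

The figure that goes into a rate is the difference between the saddle point and the starting molecules once temperature is counted in. The step shows a barrier in free energy (harmonic, 1 atm) above the separated molecules at ωB97M-V/def2-TZVP//B3LYP-D3(BJ)/def2-SVP in the gas phase that comes to 22.5 kcal/mol. Going from electronic energy to free energy (harmonic, 1 atm) at B3LYP-D3(BJ)/def2-SVP in the gas phase raises the barrier, counted from the separated molecules, by 12.9 kcal/mol. A different handling of the soft vibrations brings a barrier in free energy (low modes after Grimme, 1 atm) above the separated molecules at ωB97M-V/def2-TZVP//B3LYP-D3(BJ)/def2-SVP in the gas phase that comes to 23.2 kcal/mol. A change of standard state brings a barrier in free energy (harmonic, 1 M) above the separated molecules at ωB97M-V/def2-TZVP//B3LYP-D3(BJ)/def2-SVP in the gas phase that comes to 20.6 kcal/mol. Both changes in one go bring a barrier in free energy (low modes after Grimme, 1 M) above the separated molecules at ωB97M-V/def2-TZVP//B3LYP-D3(BJ)/def2-SVP in the gas phase that comes to 21.3 kcal/mol.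

So much for the climb; what remains is where the step leads. The path has a reaction energy of -47.8 kcal/mol in electronic energy between the minima at the two ends of the path at ωB97M-V/def2-TZVP//B3LYP-D3(BJ)/def2-SVP in the gas phase. It also has a reaction energy of -38.8 kcal/mol in electronic energy between the minima at the two ends of the path at B3LYP-D3(BJ)/def2-SVP in the gas phase. The step shows a reaction energy of -52.7 kcal/mol in electronic energy between the separate, relaxed molecules of the two sides at ωB97M-V/def2-TZVP//B3LYP-D3(BJ)/def2-SVP in the gas phase. The blind forecast of -42.0 kcal/mol for the reaction energy in electronic energy between the separate, relaxed molecules of the two sides at ωB97M-V/def2-TZVP//B3LYP-D3(BJ)/def2-SVP in the gas phase was 10.7 kcal/mol too high.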